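`CO/[C:7]([CH3:1])=[CH:5]/[C:3](C)=[O:6]>>CO[C:7](=[CH2:1])/[CH:5]=[C:3](/C)[OH:6]`

`C[C:3](=[O:6])/[CH:5]=[C:7](/C(F)(F)F)[CH3:1]>>C/[C:3]([OH:6])=[CH:5]/[C:7](C(F)(F)F)=[CH2:1]`

Each of the two reactions drawn here, read from left to right, is a [1,5] sigmatropic shift of hydrogen from a methyl group, cis to the carbonyl group, to the oxygen of an enone or enal, giving a dienol.

The methoxy member and the trifluoromethyl member share one reacting skeleton: a chain that runs from the methyl carbon C1 through C7, C5 and C3 to the carbonyl oxygen O6. Each reactant is an enone in which C7 and C5 carry the carbon-carbon double bond, C5 bears one hydrogen, and C3 bears a methyl group and the double bond to O6. H1 starts on C1. In both reactions the H1-O6 bond forms and the H1-C1 bond breaks, so H1 passes from one end of the chain to the other. Within the chain, C1-C7 rises to a double bond, C7-C5 drops to a single bond, C5-C3 rises to a double bond and C3-O6 drops to a single bond. One group is changed, and it stands on C7: a methoxy group, bound through its oxygen, in the methoxy member, and a trifluoromethyl group, bound through its carbon, in the trifluoromethyl member. C7 keeps the same three neighbours and stands directly next to C1, the atom that gives up H1. Each product is a dienol with a terminal methylene at C1 and a hydroxyl group on C3, its oxygen being O6.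

The kind of energy and the medium stay the same throughout: electronic energy, in the gas phase; the zero of both barriers is the reactant at its lowest located minimum; both levels are asked on one set of geometries, optimised at B3LYP-D3(BJ)/def2-SVP; gaps of 1.0 kcal/mol or less are left uncalled.

For the methoxy member the barrier at B3LYP-D3(BJ)/def2-SVP is 27.3 kcal/mol, for the trifluoromethyl member it is 29.3 kcal/mol; the gap is 2.0 kcal/mol, and the lower barrier is the methoxy member's.

The methoxy member's barrier stands at 28.3 kcal/mol and the trifluoromethyl member's at 30.1 kcal/mol at B3LYP-D3(BJ)/def2-TZVP; between the two lies a gap of 1.8 kcal/mol, the methoxy member being the lower.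

Going from B3LYP-D3(BJ)/def2-SVP to B3LYP-D3(BJ)/def2-TZVP, the barrier of the methoxy member moves by +1.0 kcal/mol, that of the trifluoromethyl member by +0.8 kcal/mol; the gap, the trifluoromethyl member's barrier less the methoxy member's, goes from +2.0 kcal/mol to +1.8 kcal/mol: a move of 0.2 kcal/mol.

With 75 pairs of 67 reactions of this class counted, a single barrier moves by a median of 1.0 kcal/mol, the gap of a pair by a median of 0.2 kcal/mol, signs left aside; eight of ten gaps keep within 0.4 kcal/mol; counted over the 28 pairs whose gap is called at B3LYP-D3(BJ)/def2-SVP: the same order at B3LYP-D3(BJ)/def2-TZVP in 26, the other order in none, too close to call in 2; the count holds this pair too.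

Where a further pair of the class comes in, the gap at B3LYP-D3(BJ)/def2-TZVP is estimated as the gap at B3LYP-D3(BJ)/def2-SVP, plus or minus 0.4 kcal/mol in eight cases of ten; a barrier by itself moves by 1.0 kcal/mol in the median, at least twice as far as a gap (0.2 kcal/mol); these numbers are on the change of level alone, not on how true either level is.

For this pair the gap's move is 0.2 kcal/mol: within the 0.4 kcal/mol of eight in ten; the pair's order holds: the methoxy member has the lower barrier at B3LYP-D3(BJ)/def2-SVP and at B3LYP-D3(BJ)/def2-TZVP.

How often such an estimate holds was counted on some computed cases of the class; for further cases it may hold less often.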